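In the azimine `C/[N:4]=[N+:9](\C)[N-:3]c1ccc(F)cc1`, a methyl group sits on each of the nitrogens N4 and N9, and a fluorophenyl group sits on N3, its fluorine para to the ring carbon bound to N3. N9 bears the formal positive charge and N3 the formal negative charge; N4 is joined to N9 by a double bond, and N9 to N3 by a single bond. The alkyne `[CH:8]#[CH:5]` has one hydrogen on each of its carbons, C5 and C8, and no other group. The product as drawn is `C[N:4]1[N:9](C)[N:3](c2ccc(F)cc2)[CH:5]=[CH:8]1`. The step drawn here, read from left to right, is a 1,3-dipolar cycloaddition of an azimine to an alkyne. Two bonds form, N4-C8 and N3-C5, and these close a ring of N4, N9, N3, C5 and C8, with N9 standing between N4 and N3. N4-N9 drops to a single bond. C8-C5, a triple bond in the alkyne, is a double bond in the ring. The drawn product carries no formal charges. All barriers rest on electronic energies from B3LYP-D3(BJ)/def2-SVP; no structure was relaxed in a solvent model: each such model acts on the gas-phase geometries as they are; every barrier is taken from the separated molecules. This step's barrier is 13.2 kcal/mol in the gas phase and 14.5 kcal/mol in a conductor-like polarizable continuum model of toluene: the change of medium shifts the barrier by +1.3 kcal/mol. In the class as counted, 406 steps, the shift of the barrier has +2.0 kcal/mol as its median and +0.8 kcal/mol to +3.3 kcal/mol as the span of eight in ten; this step, itself counted, lies within that span. If a further step of this class is in question, add 2.0 kcal/mol to the value in the gas phase, and the result estimates that step's barrier in the conductor-like model of toluene; the margin that goes with the estimate is 1.3 kcal/mol, the farthest that the span runs from its median; no error of a continuum model is in that margin, only the spread of the shift; more than half of the median shift is margin here (1.3 kcal/mol of 2.0 kcal/mol): the direction carries to a further step, the size much less so. Worked through for this step, 13.2 kcal/mol plus 2.0 kcal/mol equals 15.2 kcal/mol; computed in the conductor-like model of toluene, the barrier is 14.5 kcal/mol; the two lie 0.7 kcal/mol apart, inside the margin; the barrier in the gas phase, left as it is, lies 1.3 kcal/mol from the value computed in the conductor-like model of toluene.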